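`C[N:2]=[C:3]=Nc1ccc(C#N)cc1.C[C:4](=[O:8])[OH:1]`

C3 is the central carbon between two nitrogens: N2 carries a methyl group, and the other nitrogen carries a phenyl ring with a cyano group para to it, as drawn in `C[N:2]=[C:3]=Nc1ccc(C#N)cc1.C[C:4](=[O:8])[OH:1]>>C[NH:2]/[C:3](=N/c1ccc(C#N)cc1)[O:8][C:4](C)=[O:1]`. As drawn, from left to right, this step is an addition of a carboxylic acid to a carbodiimide over a ring of six, giving the O-acylisourea. C3 is double-bonded to each nitrogen and bears no other group, and neither nitrogen bears a hydrogen. In the acid `C[C:4](=[O:8])[OH:1]`, C4 carries a methyl group, a double bond to O8 and a single bond to O1, and O1 bears H1. Two bonds form and one breaks: H1 passes from O1 to N2, which breaks O1-H1 and forms N2-H1, and C3-O8 forms between the central carbon and the carbonyl oxygen of the acid. N2-C3 drops to a single bond. O8-C4 drops to a single bond, and C4-O1 rises to a double bond. The oxygen that held H1 in the acid is the carbonyl oxygen of the product, and the carbonyl oxygen of the acid is the one that links C4 to C3. In the product, C3 has three neighbours: N2, O8 and the nitrogen bearing the aryl ring. N2 bears the methyl group, the former H1 and C3. One level serves throughout, B3LYP-D3(BJ)/def2-SVP, and the energies are electronic; a solvent model enters by single points alone, on the geometries optimised in the gas phase; every barrier is taken from the separated molecules. In the gas phase this step's barrier is 2.1 kcal/mol; in a conductor-like polarizable continuum model of acetonitrile it is 7.3 kcal/mol: a change of +5.2 kcal/mol. With 53 steps of this class counted, eight of ten shifts lie from +2.9 kcal/mol to +4.7 kcal/mol, around a median of +4.2 kcal/mol; this step is one of the counted; it lies above that span. Should a further step of the class come up, the barrier in the gas phase plus 4.2 kcal/mol serves as the estimate of the one in the conductor-like model of acetonitrile; that estimate has a margin of 1.3 kcal/mol (so far does the span reach from its median); what the margin covers is the shift's spread among the counted steps, not a model's error. Carried out on this step, the rule gives 2.1 kcal/mol plus 4.2 kcal/mol, that is 6.3 kcal/mol, and the calculation in the conductor-like model of acetonitrile has 7.3 kcal/mol, and that leaves 1.0 kcal/mol, inside the margin; without the 4.2 kcal/mol of the rule the gap is 5.2 kcal/mol; the margin goes by the span's longer side, so a step past the end that lies nearer the median may still be inside it. This step's gas-phase barrier is better taken from ωB97M-V/def2-TZVP, which on the same geometries gives 9.4 kcal/mol.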